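Which bonds have to change in `C/C(OC(C)(C)C)=[C:9]1/[CH2:2][C:6](=O)[O:3]1>>CC(OC(C)(C)C)=[C:9]=[O:3].O=[C:6]=[CH2:2]`, and what barrier does this step carry? The step drawn here, read from left to right, is a [2+2] cycloreversion of a 4-alkylidene beta-lactone to two ketenes. The bonds that have to break are C2-C9 and C6-O3, two single bonds of the ring that share no atom. The other two ring bonds remain, and no bond forms between atoms that were unconnected: C2-C6 rises to a double bond, and O3-C9 rises to a double bond.

The reactant holds a four-membered ring, read round as C9, C2, C6 and O3. C2 is a methylene carbon, bonded to C9 and C6 and carrying two hydrogens. C6 is the carbonyl carbon of the lactone: beside its ring bonds to C2 and O3, it carries a double bond to an oxygen outside the ring. O3 is the ring oxygen, bridging C6 and C9. C9 bears no hydrogen: its ring bonds go to C2 and O3, and its remaining link is the double bond of the alkylidene group. The outer carbon of that double bond carries a methyl group and a tert-butoxy group, the latter attached through its oxygen.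

In the products the ring is gone. C9 now bears double bonds to O3 and to the carbon with the methyl and tert-butoxy groups, which makes up the substituted ketene. C2 is a methylene end double-bonded to C6, and C6 bears double bonds to C2 and to its oxygen, which makes up the unsubstituted ketene.

On geometries from B3LYP-D3(BJ)/def2-SVP throughout: electronic energies in the gas phase, with barriers from the reactant at its lowest located minimum. Between B3LYP-D3(BJ)/def2-SVP and ωB97M-V/def2-TZVP this step's barrier moves by +3.6 kcal/mol: from 48.3 kcal/mol to 51.9 kcal/mol. Its class, 55 steps computed alike, has a median of +2.0 kcal/mol for that change, with eight of ten from +0.8 kcal/mol to +3.6 kcal/mol: this step lies at the upper edge of that span. Add the class's median to a barrier at B3LYP-D3(BJ)/def2-SVP: in eight of ten or more of these steps the sum lay within 1.6 kcal/mol of the barrier at ωB97M-V/def2-TZVP; on a next step of the class allow for as much. On this step itself 48.3 kcal/mol with the median added gives 50.3 kcal/mol, 1.6 kcal/mol from the 51.9 kcal/mol at ωB97M-V/def2-TZVP: within that allowance; without the median added the miss is 3.6 kcal/mol; this step is one of the 55 steps counted.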